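A: The drawn reaction is `N(S(C)(=O)=O)[C@@H:9]1[C@@H](C=C(C(=O)O)C[C@@H]1N)OCCC.[O:7][N:1]1C(=O)c2c(cccc2)C1=O>>N(S(C)(=O)=O)[C:9]1[C@H](OCCC)C=C(C(O)=O)C[C@@H]1N.c12ccccc1C([N:1](C2=O)[OH:7])=O`.

B: What can be read off the two sides?

A: The substrate is a carbon ring bearing a propoxy group, a carboxylic acid group, a free amine and a sulfonamide nitrogen. C9 carries that sulfonamide nitrogen and H9. In the phthalimide oxyl, O7 is bonded to N1. The C9-H9 bond breaks and the H9-O7 bond forms.

A: This is a hydrogen atom transfer to the phthalimide N-oxyl radical.

B: What might a reader of the structures alone anticipate for the height?

A: The forecaster was shown the drawings, the bonds that change, the method and the questions, and no number. The forecaster reasoned that the sulfonamide nitrogen could donate its lone pair into the developing radical at C9. It expected the sulfonyl group to weaken this donation. It judged that the oxygen-hydrogen bond of the hydroxy imide would be relatively weak because the oxyl radical should be stabilised. It expected the step to be close to thermoneutral. The forecaster expected the sulfonyl group and the neighbouring oxygen substituent to reduce the polar help for the electrophilic oxyl oxygen. It expected the change at C9 towards planarity to cost some energy.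

B: And the lengths?

A: The forecaster pictured H9 shared between C9 and O7 in a roughly central transition state. It expected C9-H9 to be the longer of the two bonds because carbon-hydrogen bonds should naturally be longer than oxygen-hydrogen bonds.

B: Now the calculation. How high does the step stand?

A: Barriers count from the complex of the two partners, in gas-phase electronic energy. The origin of both geometries and energies is OrbMol v2, a neural network potential. The potential stands in for ωB97M-V/def2-TZVPD. A small network taught on like steps at the potential's target DFT level corrected each electronic energy. The computation finds a 25.2 kcal/mol barrier. The blind forecast of 14.0 kcal/mol for the barrier lay 11.2 kcal/mol too low. One arrangement and conformer of the partners was followed, and a lower one may exist.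

B: What does the oxyl fragment show around N1-O7?

A: The optimised structures have N1-O7 measuring 1.25 Å at the path's start, N1-O7 at 1.32 Å at the saddle and N1-O7 at 1.36 Å at the path's product end.

B: How close does H9 come to O7?

A: The computed geometries show H9-O7 at 0.98 Å at the product end and H9-O7 at 1.22 Å at the saddle point. The guess of 1.22 Å for H9-O7 proved right to the printed digit.

B: And C9-H9?

A: The calculation finds a C9-H9 distance of 1.09 Å at the path's reactant end and C9-H9 at 1.34 Å at the saddle point. The guess of 1.30 Å for C9-H9 proved 0.04 Å too short. The electronic energies hold no zero-point energy, and a hydrogen moves in this step. A hydrogen bond that is not drawn joins the former H9 to a sulfonyl oxygen (three bonds from C9) at the end.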